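The forecaster could see the structures, the bonds that change, the level and the medium. It could see no number of the calculation. I start from the same drawing: `Cl[C:1]([CH:9]=[C:10]=[O:6])=[O:7].C[C:5](CCC#N)=[O:4]>>C[C@:5]1(CCC#N)[O:7][C:1](Cl)=[CH:9][C:10](=[O:6])[O:4]1`.

The step drawn here, read from left to right, is a [4+2] cycloaddition of an alpha-oxoketene with a carbonyl compound to a 1,3-dioxin-4-one.

Partner A is `[O:6]=[C:10]=[CH:9][C:1](=[O:7])Cl`, which bears C1, O6, O7, C9 and C10, and partner B is `C[C:5](=[O:4])CCC#N`, which bears O4 and C5.

I read the atoms one by one. C1 carries the chlorine and O7. C9 links C1 to C10. C10 carries O6. In partner B, C5 carries O4, a methyl group and a chain that ends in the cyano group. Two bonds form: O7-C5 and C10-O4. O7-C1, C9-C10 and C5-O4 each drop to a single bond, and C1-C9 rises to a double bond. The product is drawn with a six-membered ring.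

The forecaster pictured partner A as a four-atom unit running from O7 through C1 and C9 to C10. The forecaster reasoned that C10 should be strongly electrophilic. It reasoned that O4 should be the nucleophilic end of partner B. The forecaster expected O4 to attack C10 at the start and O7 to close on C5 later. So C10-O4 should be partly formed at the saddle point, while O7-C5 should still be long. The forecaster thought that a ketone would be a poorer partner than an aldehyde. It reasoned that C5 would become tetrasubstituted in the product and that O7 would meet two substituents on its approach. The forecaster concluded that these two features should raise the barrier. The forecaster inferred that the unequal progress of the two bonds would give a central transition state overall.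

Now the calculation. I go to the saddle point. It has a single imaginary frequency of 183i cm-1. I start with the bond between O7 and C5. The optimised structure has an O7-C5 distance of 2.25 Å at the transition state. The forecast of 2.25 Å for O7-C5 was exactly right, which counts as a hit.

Then the other new bond. The geometry shows a C10-O4 distance of 1.76 Å. The forecast of 1.75 Å for C10-O4 was 0.01 Å too short, which counts as a hit. The finished ring has an O7-C5 distance of 1.46 Å at the product end of the path and a C10-O4 distance of 1.38 Å.

Next I ask how high the saddle point stands. The level is PBE0-D3(BJ)/def2-SVP//B3LYP-D3(BJ)/def2-SVP in the gas phase and the energies are given in electronic energy, unless something else is named; a barrier is counted from the separated molecules. One starting point is the complex, and there the calculation gives a barrier in electronic energy above the complex of the two partners at PBE0-D3(BJ)/def2-SVP//B3LYP-D3(BJ)/def2-SVP in the gas phase that comes to 5.0 kcal/mol. From the separated molecules comes a barrier in electronic energy above the separated molecules at PBE0-D3(BJ)/def2-SVP//B3LYP-D3(BJ)/def2-SVP in the gas phase that comes to -1.5 kcal/mol. The blind forecast of 18.0 kcal/mol for the barrier in electronic energy above the separated molecules at PBE0-D3(BJ)/def2-SVP//B3LYP-D3(BJ)/def2-SVP in the gas phase was 19.5 kcal/mol too high.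

Counted from the separated molecules this barrier is negative: the two first bind to a complex 6.5 kcal/mol below them, and the saddle point still lies below where they started.

Keep basis-set superposition in mind: with a double-zeta basis, partners that sit close use each other's basis functions, so the complex and the saddle point both come out a few kcal/mol too low relative to the separated molecules.

For the full step I note a reaction energy in electronic energy between the separate, relaxed molecules of the two sides at PBE0-D3(BJ)/def2-SVP//B3LYP-D3(BJ)/def2-SVP in the gas phase that comes to -25.9 kcal/mol.

What does the saddle point cost each partner? The electronic distortion energy of partner A at B3LYP-D3(BJ)/def2-SVP in the gas phase, 21.7 kcal/mol, is larger than that of partner B, 6.6 kcal/mol. Against this stands an electronic interaction energy of -28.6 kcal/mol between the two distorted partners at the transition state at B3LYP-D3(BJ)/def2-SVP in the gas phase.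

Which orbital pair lies closer? The gap from the HOMO of partner B to the LUMO of partner A at B3LYP-D3(BJ)/def2-SVP, 4.8 eV, is smaller than the gap from the HOMO of partner A to the LUMO of partner B at B3LYP-D3(BJ)/def2-SVP, 7.0 eV.

Then the charge. By bond order is meant the Wiberg bond order in the IAO basis, by charge the IAO charge, at B3LYP-D3(BJ)/def2-SVP. Partner B has given up 0.26 e of charge at the transition state, and partner A has taken up 0.26 e of charge at the transition state. For one atom I set two points of the path side by side: O4 with a charge of -0.43 e at the reactant end of the path and O4 with a charge of -0.33 e at the transition state.

The final question is how far the bonds have come. The saddle point holds O7-C5 with a bond order of 0.13 and C10-O4 with a bond order of 0.45. O7-C5 stands at 15% of its change in bond order, and C10-O4 stands at 46% of its change in bond order. The two forming bonds have made 30% of their change in bond order on average. I also note a synchronicity of 0.48 at the transition state. On the position of the saddle point, the blind forecast that the transition state would be central does not hold: the transition state is early.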